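In `C[C:4](=O)[O:6]/[C:7](C)=[N:2]/c1cc(F)cc(F)c1>>C[C:4](=O)[N:2](c1cc(F)cc(F)c1)[C:7](C)=[O:6]`, the bond to be made is N2-C4 and the bond to be broken is O6-C4. The step drawn here, read from left to right, is a Mumm rearrangement. The acetyl carbon C4 starts on O6 and ends on N2, the nitrogen that carries the difluorophenyl ring. C7 stays bonded to O6 and N2 on both sides of the arrow, yet C7-O6 rises to a double bond and C7-N2 drops to a single bond. N2 ends with three carbon neighbours: C4, C7 and a ring carbon.

How high is the saddle point that separates these two structures? How far does that height move when the kind of energy changes, and where does the step end relative to its start?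

The level is ωB97M-V/def2-TZVP//B3LYP-D3(BJ)/def2-SVP in the gas phase and the energies are given in electronic energy, unless something else is named; a barrier is counted from the reactant at its lowest located minimum. The bare electronic energy gives the step a barrier of 21.0 kcal/mol in electronic energy above the reactant at its lowest located minimum at ωB97M-V/def2-TZVP//B3LYP-D3(BJ)/def2-SVP in the gas phase. Zero-point energy enters next, and the step then has a barrier of 20.4 kcal/mol in electronic energy with zero-point energy above the reactant at its lowest located minimum at ωB97M-V/def2-TZVP//B3LYP-D3(BJ)/def2-SVP in the gas phase. As a shift, going from electronic energy to electronic energy with zero-point energy at B3LYP-D3(BJ)/def2-SVP in the gas phase moves the barrier, counted from the reactant at its lowest located minimum, by 0.6 kcal/mol, which counts as about the same. Enthalpy comes next, with a barrier of 20.0 kcal/mol in enthalpy above the reactant at its lowest located minimum at ωB97M-V/def2-TZVP//B3LYP-D3(BJ)/def2-SVP in the gas phase. Free energy brings a barrier of 21.8 kcal/mol in free energy (harmonic, 1 atm) above the reactant at its lowest located minimum at ωB97M-V/def2-TZVP//B3LYP-D3(BJ)/def2-SVP in the gas phase. Expressed as a shift, going from electronic energy to free energy (harmonic, 1 atm) at B3LYP-D3(BJ)/def2-SVP in the gas phase moves the barrier, counted from the reactant at its lowest located minimum, by 0.8 kcal/mol, which counts as about the same.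

The treatment of low modes after Grimme gives each vibration an entropy between that of a harmonic oscillator and that of a free rotor, closer to the rotor the softer the vibration, and it leaves zero-point energy and enthalpy harmonic. Under that treatment the step has a barrier of 21.1 kcal/mol in free energy (low modes after Grimme, 1 atm) above the reactant at its lowest located minimum at ωB97M-V/def2-TZVP//B3LYP-D3(BJ)/def2-SVP in the gas phase. Going from electronic energy to free energy (low modes after Grimme, 1 atm) at B3LYP-D3(BJ)/def2-SVP in the gas phase moves the barrier, counted from the reactant at its lowest located minimum, by 0.1 kcal/mol, which counts as about the same.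

The remaining choice is the standard state. Harmonic free energy at the other standard state comes to a barrier of 21.8 kcal/mol in free energy (harmonic, 1 M) above the reactant at its lowest located minimum at ωB97M-V/def2-TZVP//B3LYP-D3(BJ)/def2-SVP in the gas phase. With low modes after Grimme, the figure is a barrier of 21.1 kcal/mol in free energy (low modes after Grimme, 1 M) above the reactant at its lowest located minimum at ωB97M-V/def2-TZVP//B3LYP-D3(BJ)/def2-SVP in the gas phase.

The path closes with a reaction energy of -14.3 kcal/mol in electronic energy between the minima at the two ends of the path at B3LYP-D3(BJ)/def2-SVP in the gas phase. The step shows a reaction energy of -12.8 kcal/mol in electronic energy between the minima at the two ends of the path at ωB97M-V/def2-TZVP//B3LYP-D3(BJ)/def2-SVP in the gas phase.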